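`N#CC[N:7]=[N+:8]=[N-:2].COC(=O)C[C:4]#[CH:1]>>COC(=O)C[c:4]1[n:2][n:8][n:7](CC#N)[cH:1]1`

`C=C[N:7]=[N+:8]=[N-:2].COC(=O)C[C:4]#[CH:1]>>C=C[n:7]1[n:8][n:2][c:4](CC(=O)OC)[cH:1]1`

Each of the two reactions drawn here, read from left to right, is a 1,3-dipolar cycloaddition of an azide to an alkyne.

One group separates these two reactions: the cyanomethyl member has a cyanomethyl group on N7 of the azide, and the vinyl member has a vinyl group on that same atom. In the cyanomethyl member a methylene carbon joins N7 to a cyano group; in the vinyl member N7 is bonded straight to a carbon of a carbon-carbon double bond. The azide is a chain of three nitrogens, N7, N8 and N2, with N2 at the free end. The partner is the same in both: a terminal alkyne, with C1 as the end carbon carrying hydrogen and C4 as the inner carbon, and on C4 a methylene leading to a methyl ester. Two bonds form, N7-C1 and N2-C4, and as drawn none breaks outright. N8 stays joined to N2 and C1 stays joined to C4, each pair now inside the new ring. The changed group sits directly on N7, an atom that gains a new bond. Each product is a triazole, a five-membered ring of three nitrogens and two carbons. In it N7 holds the cyanomethyl or vinyl group, C4 holds the methylene ester arm, and C1 keeps its hydrogen.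

The barriers are given at B3LYP-D3(BJ)/def2-SVP, in the gas phase, all of them; one set of geometries, from B3LYP-D3(BJ)/def2-SVP, serves both kinds of energy, and the harmonic frequencies come from there too; for either member a barrier is the height above the separated molecules; a gap is called only where it is larger than 1.0 kcal/mol; 298.15 K and 1 atm, ideal gas, are the conditions of the free energies; at the saddle point the two molecules move as one: of two molecules' translation and rotation only one molecule's is left, and the free energy counts that loss where the electronic energy does not.

The cyanomethyl member comes to a barrier of 13.4 kcal/mol in electronic energy, the vinyl member to one of 14.2 kcal/mol: the two lie 0.8 kcal/mol apart, too close to call.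

In free energy one finds a barrier of 25.2 kcal/mol for the cyanomethyl member and of 24.1 kcal/mol for the vinyl member; the vinyl member's is the lower by 1.1 kcal/mol.

Going from electronic energy to free energy, the barrier of the cyanomethyl member moves by +11.8 kcal/mol, that of the vinyl member by +9.9 kcal/mol; the vinyl member's barrier less the cyanomethyl member's makes a gap of +0.8 kcal/mol before the change and of -1.1 kcal/mol after, a move of 1.9 kcal/mol.

Among 420 counted pairs that 327 reactions of the class form, the median size of a barrier's move is 12.5 kcal/mol, that of a gap's move 0.5 kcal/mol; 1.0 kcal/mol or less is the move of eight gaps in ten; 226 of the pairs have a gap that is called in electronic energy: in free energy the order is kept in 165 of these, turned round in 3 and too close to call in 58; this pair is among those counted.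

When a further pair of the class is taken up, the gap in free energy is estimated as the gap in electronic energy, plus or minus 1.0 kcal/mol in eight cases of ten; a barrier by itself moves by 12.5 kcal/mol in the median, at least twice as far as a gap (0.5 kcal/mol); what is counted is what the change of the kind of energy does to a pair's gap, not the error of the harmonic treatment.

With 1.9 kcal/mol, the move of this pair's gap lies beyond the allowance of 1.0 kcal/mol; in electronic energy the two are too close to call; in free energy the vinyl member has the lower barrier.

How often such an estimate holds was counted on some computed cases of the class; for further cases it may hold less often.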